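Question: how high is the barrier for closing `CC(=C=O)C=C(C)C` to `CC1(C)C2C(=O)C21C`, and how does that number move when the level of theory is changed on the same set of optimised structures?

Answer. Start with the labelled reactant, `C[C:4](=[C:9]=O)[CH:1]=[C:3](C)C`. C4 carries a methyl group and is doubly bonded to C9, the carbon that bears the oxygen atom. C4 is also singly bonded to C1, which holds one hydrogen atom. C1 is doubly bonded to C3, and C3 carries two methyl groups. In the labelled product, `C[C:4]12[C:9](=O)[CH:1]1[C:3]2(C)C`, C4 is bonded to C9, C1 and C3 alike. Two new bonds are needed for this: C4-C3 forms, and C1-C9 forms. Of the bonds already present, C4-C9 drops to a single bond and C3-C1 drops to a single bond, while the oxygen atom stays doubly bonded to C9. The product therefore holds two three-membered rings that share the edge between C4 and C1, one with C9 and one with C3. At the saddle point the reacting atoms C4, C9, C1 and C3 form a ring of four atoms.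

The saddle point and the minima on both sides were optimised at B3LYP-D3(BJ)/def2-SVP, and every other level is a single point on those structures. Two things are open. What does each level give for the barrier and for the reaction energy? How does each of the other levels shift the barrier against the level of the geometries?

As to the convention, barriers are counted from the minimum at the reactant end of the path; unless something else is named they are given in electronic energy, in the gas phase, at B3LYP-D3(BJ)/def2-SVP. For the barriers the calculation gives the following result: on the geometries optimised at B3LYP-D3(BJ)/def2-SVP, the saddle point's and those of the minima on both sides, the barrier in electronic energy above the minimum at the reactant end of the path in the gas phase comes to 58.9 kcal/mol at B3LYP/def2-SVP, 57.3 kcal/mol at M06-2X/def2-TZVP, 58.7 kcal/mol at ωB97M-V/def2-TZVP and 58.1 kcal/mol at B3LYP-D3(BJ)/def2-SVP.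

Now the reaction energies, in the same order of levels. The calculation gives a reaction energy of 21.4 kcal/mol in electronic energy between the minima at the two ends of the path at B3LYP/def2-SVP//B3LYP-D3(BJ)/def2-SVP in the gas phase. Next comes a reaction energy of 16.9 kcal/mol in electronic energy between the minima at the two ends of the path at M06-2X/def2-TZVP//B3LYP-D3(BJ)/def2-SVP in the gas phase. The third single point gives a reaction energy of 18.1 kcal/mol in electronic energy between the minima at the two ends of the path at ωB97M-V/def2-TZVP//B3LYP-D3(BJ)/def2-SVP in the gas phase. The level of the geometries itself gives a reaction energy of 21.2 kcal/mol in electronic energy between the minima at the two ends of the path at B3LYP-D3(BJ)/def2-SVP in the gas phase.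

The shifts of the barrier remain. According to the calculation, going from B3LYP-D3(BJ)/def2-SVP to B3LYP/def2-SVP//B3LYP-D3(BJ)/def2-SVP, in electronic energy in the gas phase, moves the barrier, counted from the minimum at the reactant end of the path, by 0.8 kcal/mol, which counts as about the same. With the next functional, going from B3LYP-D3(BJ)/def2-SVP to M06-2X/def2-TZVP//B3LYP-D3(BJ)/def2-SVP, in electronic energy in the gas phase, moves the barrier, counted from the minimum at the reactant end of the path, by 0.8 kcal/mol, which counts as about the same. Finally, going from B3LYP-D3(BJ)/def2-SVP to ωB97M-V/def2-TZVP//B3LYP-D3(BJ)/def2-SVP, in electronic energy in the gas phase, moves the barrier, counted from the minimum at the reactant end of the path, by 0.6 kcal/mol, which counts as about the same.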